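Groups at the reacting atoms, as drawn: in the nitrone `C=C/[CH:5]=[N+:2](/C)[O-:6]`, C5 carries a vinyl group and one hydrogen and is double-bonded to N2; N2 carries a methyl group and a formal positive charge, and O6 carries a formal negative charge. In the nitrile `CCC[C:4]#[N:3]`, C4 carries a propyl chain and is triple-bonded to N3, which has no other substituent. The product side is the single molecule `C=C[C@@H:5]1[N:2](C)[O:6][C:4](CCC)=[N:3]1`. The step drawn here, read from left to right, is a 1,3-dipolar cycloaddition of a nitrone to a nitrile.

The nitrone offers its two ends, C5 and O6, with N2 between them; the nitrile offers C4 and N3. C5-N3 is a new bond, and O6-C4 is a new bond. C5-N2 drops to a single bond, and N3-C4 is a double bond on the product side. No pair of atoms loses its bond altogether in the drawing. The product holds a five-membered ring, running C5, N2, O6, C4, N3 and back to C5. N2 and O6 carry no formal charge there. C5 is a stereocentre, drawn with one configuration, bearing the vinyl group, a hydrogen, N2 and N3.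

Electronic energies in the gas phase are used throughout; the geometries come from B3LYP-D3(BJ)/def2-SVP and stay the same at both levels; reaction energies are differences between the separate, relaxed molecules of the two sides. For this step the calculation gives a reaction energy of -20.2 kcal/mol at M06-2X/def2-TZVP and of -23.2 kcal/mol at ωB97M-V/def2-TZVP; that is a shift of -3.0 kcal/mol. For this class (67 counted steps), the median shift is -1.9 kcal/mol and eight of ten fall between -2.5 kcal/mol and -1.3 kcal/mol; this step, one of those counted, lies under that span. Given a further step of the class, the class's rule gives that step's reaction energy at ωB97M-V/def2-TZVP as the one at M06-2X/def2-TZVP less 1.9 kcal/mol, allowing 0.6 kcal/mol, as far as that span reaches from the median; the margin is on the shift between the two levels alone, not on how accurate either level is. Applied to this step, the rule turns -20.2 kcal/mol into -22.1 kcal/mol (less 1.9 kcal/mol); the calculation at ωB97M-V/def2-TZVP has -23.2 kcal/mol; the difference, 1.1 kcal/mol, is outside the margin.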